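`[CH2:5]=[CH2:1].C=C[CH2:9][NH2:3]`

Two bonds have to be made, C1-H9 and C5-H3, and two have to be broken, H9-C9 and H3-N3, in the reaction `[CH2:5]=[CH2:1].C=C[CH2:9][NH2:3]>>[CH3:5][CH3:1].[H]/[N:3]=[CH:9]\C=C`. The steps classed with this one are steps that start from two molecules, taken from a public data set and computed anew; they share one pattern of bonds with it: two carbon-hydrogen bonds form, a carbon-hydrogen bond breaks, a hydrogen-nitrogen bond breaks, a carbon-nitrogen single bond becomes a double bond and a carbon-carbon double bond becomes a single bond. In the steps of one class the same bonds change and the same ones share an atom; the members have at most 10 non-hydrogen atoms. One of the two starting molecules is ethene, whose methylene ends C1 and C5 are joined by a double bond and carry no substituent. The other is allylamine. Its carbon C9 is a saturated centre bearing two hydrogens, one of them H9, together with a vinyl group and the amino nitrogen N3. N3 bears two hydrogens, one of them H3, and has C9 as its only carbon neighbour. Both hydrogens that are transferred come from the two bonded atoms C9 and N3 of the amine, and each goes to a different end of the ethene double bond: H9 passes from C9 to C1, and H3 passes from N3 to C5. At the saddle point the reacting atoms C1, C5, H3, N3, C9 and H9 form a ring of six atoms. All the species as drawn are neutral and open-chain. The products are ethane, in which C1 and C5 are each methyl carbons, and an imine, in which the new C9-N3 double bond stands next to the vinyl group, with one hydrogen remaining on C9 and one on N3. Gas phase, electronic energies, barriers from the separated molecules; the geometries come from B3LYP-D3(BJ)/def2-SVP. At M06-2X/def2-TZVP this step's barrier is 40.2 kcal/mol, at ωB97M-V/def2-TZVP 42.0 kcal/mol: a move by +1.8 kcal/mol. That move has a median of +0.6 kcal/mol in its class (62 steps computed alike) and runs from -0.1 kcal/mol to +1.1 kcal/mol in eight of ten: this step lies over the upper end of that span. A median move of +0.6 kcal/mol is less than the scatter around it: the allowance counts for more than the median; what carries over to a next step computed alike is the barrier at M06-2X/def2-TZVP plus the class's median, with an allowance of 0.7 kcal/mol, as an estimate of the barrier at ωB97M-V/def2-TZVP: of the steps counted, eight of ten or more bear that out. With nothing added this step's barriers at M06-2X/def2-TZVP and at ωB97M-V/def2-TZVP lie 1.8 kcal/mol apart; with the median added the sum reads 40.8 kcal/mol and misses by 1.2 kcal/mol: outside the allowance. This step is one of the 62 steps counted.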